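What could the forecaster see, and what not? It had the structures, the bonds that change, the level and the medium. It had no number of the calculation, neither an energy nor a distance. The step as drawn is `CC(=O)N(C)[C:2]1=[CH:4][CH:1]=[CH:7][C@H:8]1[SiH:6](C)C>>CC(=O)N(C)[C:2]1=[CH:8][C@H:7]([SiH:6](C)C)[CH:1]=[CH:4]1`. The step drawn here, read from left to right, is a [1,5]-sigmatropic shift of a silyl group around a cyclopentadiene ring.

What do the structures themselves show? The ring holds five carbon atoms: C2, C4, C1, C7 and C8. In the reactant the dimethylsilyl group stands on C8, and C8 is bonded to C2, the ring carbon that bears the nitrogen of the amide group. C7 is the other ring neighbour of C8, and it carries a hydrogen. In the product the silyl group stands on C7, and C8 carries a hydrogen alone. Si6-C8 breaks and Si6-C7 forms. In the same step C8-C2 and C1-C4 rise to double bonds, while C7-C1 and C4-C2 drop to single bonds.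

What barrier would the forecaster look for? The forecaster reasoned that silicon was large and readily hypercoordinate. It pictured a bridged saddle point with silicon above the ring, roughly midway between C7 and C8. The forecaster argued that long, polarizable bonds to carbon would let silicon hold both carbons at once. That double hold should make the migration easy, and the forecaster judged the barrier from it.

And the distances and the look of the saddle point? Both silicon-carbon bonds should be stretched beyond a normal single bond. The forecaster expected them to be of nearly equal length. A heavy silicon bridging two adjacent carbons should give an essentially symmetric transition state, and the forecaster judged it central.

How high is the climb? The level is ωB97M-V/def2-TZVP//B3LYP-D3(BJ)/def2-SVP in the gas phase and the energies are given in electronic energy, unless something else is named; a barrier is counted from the minimum at the reactant end of the path. The step as drawn has a reaction energy in electronic energy between the minima at the two ends of the path at ωB97M-V/def2-TZVP//B3LYP-D3(BJ)/def2-SVP in the gas phase that comes to 2.8 kcal/mol. For the climb itself the calculation gives a 14.2 kcal/mol barrier in electronic energy above the minimum at the reactant end of the path at ωB97M-V/def2-TZVP//B3LYP-D3(BJ)/def2-SVP in the gas phase. The blind forecast of 15.0 kcal/mol for the barrier in electronic energy above the minimum at the reactant end of the path at ωB97M-V/def2-TZVP//B3LYP-D3(BJ)/def2-SVP in the gas phase came out 0.8 kcal/mol too high, which counts as a hit.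

What happens to the two silicon-carbon distances? The path starts from an Si6-C8 distance of 1.93 Å at the reactant end of the path and ends on an Si6-C7 distance of 1.93 Å at the product end of the path. The optimised saddle point has an Si6-C7 distance of 2.18 Å at the transition state. The forecast of 2.27 Å for Si6-C7 came out 0.09 Å too long, which counts as a hit. For the bond that breaks, the same structure has an Si6-C8 distance of 2.17 Å. The forecast of 2.23 Å for Si6-C8 came out 0.06 Å too long, which counts as a hit.

What is going on in the ring at that point? By bond order is meant the Wiberg bond order in the IAO basis, by charge the IAO charge, at B3LYP-D3(BJ)/def2-SVP. The two bonds that gain order stand at a bond order of 1.30 for C8-C2 at the transition state and a bond order of 1.43 for C1-C4. The two that lose order stand at a bond order of 1.35 for C7-C1 and a bond order of 1.39 for C4-C2. The charge on the carbon that gives up silicon goes from C8 with a charge of -0.36 e at the reactant end of the path to C8 with a charge of -0.26 e at the transition state. Its neighbour, the carbon that receives silicon, goes from C7 with a charge of -0.17 e at the reactant end of the path to C7 with a charge of -0.25 e at the transition state. The migrating atom itself goes from Si6 with a charge of 0.98 e at the reactant end of the path to Si6 with a charge of 1.00 e at the transition state.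

Last, how far have the two silicon-carbon bonds come, and what does the saddle point look like? The calculation has a bond order of 0.39 for Si6-C7 and a bond order of 0.40 for Si6-C8. Si6-C7 has made 48% of its change in bond order, and Si6-C8 has made 50% of its change in bond order. The two forming and breaking bonds have made 49% of their change in bond order on average. The pair shows a synchronicity of 0.98 at the transition state. The path has a single stage. The blind forecast that the transition state would be central holds: the saddle point is central.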